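Looking at `O[N:7]([N:2]=[O:5])[CH2:9][CH3:8]`, the forecaster thought at once of a methyl group that would have to travel. As drawn, C8 leaves C9 and ends up on the nitroso nitrogen N2. In the same step N7-N2 breaks, and the products are `O[N:7]=[CH2:9]` and `[O:5]=[N:2][CH3:8]`. So C9-C8 breaks, C8-N2 forms, and C9-N7 rises to a double bond.

The forecaster reasoned that a saturated carbon passing between two ends would be costly. It reasoned that the methyl group would lack a spare orbital for bonding to both ends, so that it should be close to free at the top. The forecaster argued that two things should bring the price down. The nitrogen-nitrogen bond was thought to be weak and easy to stretch, and the forecaster pictured the nitroso unit as a good leaving fragment that could accept the methyl group. The forecaster also thought that the hydroxyl lone pair would help the developing imine character at N7. Even so, the forecaster judged that the strong carbon-carbon bond should be the main cost, so that the barrier should stay high. For the geometry, the forecaster expected a carbon-carbon bond on the way to broken and a stretched nitrogen-nitrogen bond. The forecaster concluded that the saddle point should be central, since the breaking bonds and the new bond were thought to stand midway.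

Now the calculation, geometry to begin with. Four of the five labelled atoms form a ring at the transition state, and N2-O5 lies outside it. The carbon-carbon bond starts as C9-C8 at 1.53 Å at the reactant end of the path. The optimised saddle point has C9-C8 at 2.19 Å at the transition state. On this length, the forecast of 2.10 Å for C9-C8 was 0.09 Å too short, which counts as a hit. The nitrogen-nitrogen bond starts as N7-N2 at 1.30 Å at the reactant end of the path, and at the top the structure has N7-N2 at 2.07 Å at the transition state. The forecast of 1.90 Å for N7-N2 was 0.17 Å too short. The new bond is found as C8-N2 at 2.19 Å; the finished bond is C8-N2 at 1.47 Å at the product end of the path.

A note to self on conventions: unless something else is named, an energy here is an electronic energy at ωB97M-V/def2-TZVP on geometries from B3LYP-D3(BJ)/def2-SVP in the gas phase, and a barrier is counted from the minimum at the reactant end of the path. For the climb the calculation gives a barrier in electronic energy above the minimum at the reactant end of the path at ωB97M-V/def2-TZVP//B3LYP-D3(BJ)/def2-SVP in the gas phase that comes to 83.1 kcal/mol. Concerning that height, the blind forecast of 62.0 kcal/mol for the barrier in electronic energy above the minimum at the reactant end of the path at ωB97M-V/def2-TZVP//B3LYP-D3(BJ)/def2-SVP in the gas phase was 21.1 kcal/mol too low. The fragmentation itself comes with a 23.2 kcal/mol reaction energy in electronic energy between the minima at the two ends of the path at ωB97M-V/def2-TZVP//B3LYP-D3(BJ)/def2-SVP in the gas phase.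

How far has each bond come at the top? One more convention: the charges are IAO charges and the bond orders are of Wiberg's kind, in the IAO basis, at B3LYP-D3(BJ)/def2-SVP. By that count N7-N2 has covered 75% of the way to its product bond order at the transition state, and C9-C8 has covered 61% of the way to its product bond order. For the new bond, C8-N2 has covered 39% of the way to its product bond order. Also worth keeping: on average the three forming and breaking bonds stand at 59% of their change in bond order. As to where the saddle point lies, the blind forecast that the transition state would be central holds: the saddle point is central.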